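Begin with the rings and how they are joined. In `c1c[c:3]([NH:2][C:4](=[O:5])[C@@H:6](Cl)C)ccc1C1C[C@H](C(NN=1)=O)C`, case A, a benzene ring carries a dihydropyridazinone ring with a methyl group, and at the para position stands C3, bonded to the amide nitrogen N2. That nitrogen bears H2 and C4, and C6 on the carbonyl carbon C4 holds a methyl group and a chlorine.

Geometries and energies stem from a neural network potential, OrbMol v2.

What happens at the axis C4-N2? C3 and H2 of case A trade places: C3 is on the side of O5 in the form it leaves, H2 in the form it reaches. C4-N2 of case A moves from 1.35 Å through 1.44 Å at the saddle point to 1.37 Å. What else moves? A turn about C6-C4 of case A comes with the motion, and a turn about N2-C3 of case A comes with the motion.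

Next you have `[n:8]1c(cccc1[C:12](=[O:10])[NH:9][c:7]1nnc(o1)-c1cccs1)C(F)(F)F`, case B, where the amide links a pyridine ring to an oxadiazole ring. C12 sits on the pyridine carbon beside N8, a trifluoromethyl group sits on the other carbon beside N8, and C7 belongs to the oxadiazole, which also carries a thiophene ring.

In the form it leaves C7 of case B stands on the side of O10, and in the form it reaches H9 does. C12-N9 of case B is 1.37 Å in the form it leaves, 1.45 Å at the saddle and 1.38 Å in the form it reaches. What about the pyridine nitrogen? The distance H9···N8 of case B goes from 2.2 Å in the form it leaves to 2.6 Å in the transition structure and to 3.8 Å in the form it reaches. A turn about N9-C7 of case B comes with the motion.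

Last comes `COc1ccc(C2=N[O:14][C@@H:13](C2)[C:19]([NH:18][c:15]2nccs2)=[O:17])cc1`, case C, where a methoxyphenyl ring sits on an isoxazoline ring. The amide carbon C19 hangs on the ring carbon C13, beside the ring oxygen O14, and N18 bears H18 and C15 of a thiazole ring.

Each shows a rotation around the carbon-nitrogen bond in an N-aryl amide.

Look at the amide first. The side of O17 of case C is held by C15 in the form it leaves and by H18 in the form it reaches. In the form it leaves C19-N18 of case C is 1.35 Å, at the transition state 1.45 Å, in the form it reaches 1.38 Å. And the ring oxygen? The distance H18···O14 of case C moves from 2.2 Å through 4.3 Å at the saddle point to 3.8 Å. C13-C19 of case C turns as well on the way, and a turn about N18-C15 of case C comes with the motion.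

A single way over the top was computed per molecule, and more may exist.

How do the barriers rank?

Gas-phase electronic energy is meant, measured from the starting form.

You read a barrier of 12.6 kcal/mol for case B, and then a climb of 17.9 kcal/mol to the saddle point for case A. Then comes a climb of 23.0 kcal/mol to the saddle point for case C.

A single starting conformer stands behind each barrier.

Where does each path end? The second minimum of case A sits 4.6 kcal/mol above the first. Counted from the start, the final form of case B is 1.7 kcal/mol higher. The second minimum of case C sits 7.9 kcal/mol above the first.

The potential imitates ωB97M-V/def2-TZVPD.

Now look again at the drawings, with their different rings and side groups.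

These molecules differ in more than the groups next to the axis.

Set the climbs in a line, and you have your answer.

Ranked by rising barrier: case B, case A, case C.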